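Bonds to track in `COC(=O)O[C:4]1=[C:8](Cl)[C@@H:5]2CC[C@H:3]1[C:2]2=[O:6]>>COC(=O)O[C:4]1=[CH:3]CC[CH:5]=[C:8]1Cl.[C-:2]#[O+:6]`: C5-C2 and C3-C2, both on the ketone carbon. As drawn, from left to right, this step is a cheletropic loss of carbon monoxide from a cyclic ketone to a diene. The left side is one molecule, a bridged bicyclic ketone. Its six-membered carbocycle runs through C3, C4, C8, C5 and two methylene carbons, and C2 spans C3 and C5 as a one-atom bridge, with O6 as its carbonyl oxygen. C3 and C5 are the bridgeheads, each bearing one hydrogen. C4 and C8 share the ring's double bond; C8 carries chlorine, and C4 carries the oxygen of a methyl carbonate group. The right side is two molecules: a chlorinated cyclohexadiene and carbon monoxide, made up of C2 and O6. C5-C2 breaks and C3-C2 is lost, and C2 has no carbon partner on the product side. C4-C3 rises to a double bond, C5-C8 rises to a double bond, and C8-C4 drops to a single bond. C2-O6, drawn double in the ketone, is drawn triple in carbon monoxide, with a formal negative charge on C2 and a formal positive charge on O6. One set of geometries, optimised at B3LYP-D3(BJ)/def2-SVP, serves both levels; the comparison is of electronic energies in the gas phase; reaction energies are differences between the separate, relaxed molecules of the two sides. This step's reaction energy reads 9.8 kcal/mol at B3LYP-D3(BJ)/def2-SVP and 6.3 kcal/mol at ωB97M-V/def2-TZVP; the shift is -3.5 kcal/mol. Within the class, over 454 counted steps, shifts run from -6.5 kcal/mol to -3.4 kcal/mol in eight cases of ten, with a median of -4.6 kcal/mol; among those counted, this step lies inside that span. For a further step of this class, the class's rule gives that step's reaction energy at ωB97M-V/def2-TZVP as the one at B3LYP-D3(BJ)/def2-SVP less 4.6 kcal/mol, allowing 1.9 kcal/mol, that span's farthest reach from its median; that margin is on the change of level alone. Applied to this step, the rule turns 9.8 kcal/mol into 5.2 kcal/mol (less 4.6 kcal/mol), where ωB97M-V/def2-TZVP gives 6.3 kcal/mol, a gap of 1.1 kcal/mol, inside the margin.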